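The ring of atoms in which the bonds change has its members labelled in this reaction: `COC(=O)[CH:3]=[N+:1]=[N-:4].CC(=O)N(C)C[C:9]#[CH:2]>>COC(=O)[C@@H:3]1[N:1]=[N:4][CH:2]=[C:9]1CN(C)C(C)=O`.

The step drawn here, read from left to right, is a 1,3-dipolar cycloaddition of a diazo compound to an alkyne.

Which atoms does the ring take in? At the saddle point the reacting atoms C3, N1, N4, C2 and C9 form a ring of five atoms. C3 carries the ester group and one hydrogen. C9 carries the methylene group joined to the amide nitrogen, and C2 carries one hydrogen.

Which bonds must change? Two bonds form, C3-C9 and N4-C2. C3-N1 drops to a single bond. C9-C2, a triple bond on the left, stands as a double bond on the right. N1 bears a positive formal charge and N4 a negative one on the left, and the right side bears no formal charges.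

Where do the geometries come from? The saddle point and the minima on both sides were optimised at B3LYP-D3(BJ)/def2-SVP, and every other level is a single point on those geometries. Two questions remain open: what does each level give for this one saddle point, and how far does each number stand from the one at the geometry's own level?

The setting, unless another is named: electronic energy, B3LYP-D3(BJ)/def2-SVP, the gas phase, with a barrier measured from the separated molecules.

How high is the saddle point? The geometry's own level yields a 12.4 kcal/mol barrier at B3LYP-D3(BJ)/def2-SVP in the gas phase, in electronic energy, above the separated molecules. Its partner with another basis set yields a 16.7 kcal/mol barrier at B3LYP-D3(BJ)/def2-TZVP//B3LYP-D3(BJ)/def2-SVP in the gas phase, in electronic energy, above the separated molecules. A second functional comes next, with two basis sets. One of its levels gives a 15.2 kcal/mol barrier at M06-2X/6-31G(d)//B3LYP-D3(BJ)/def2-SVP in the gas phase, in electronic energy, above the separated molecules. The other gives a 17.4 kcal/mol barrier at M06-2X/6-311+G(d,p)//B3LYP-D3(BJ)/def2-SVP in the gas phase, in electronic energy, above the separated molecules. A third functional closes the line, again with two basis sets. Its entry with the split-valence basis set is a 16.1 kcal/mol barrier at ωB97X-D/def2-SVP//B3LYP-D3(BJ)/def2-SVP in the gas phase, in electronic energy, above the separated molecules. Its remaining entry is a 20.4 kcal/mol barrier at ωB97X-D/def2-TZVP//B3LYP-D3(BJ)/def2-SVP in the gas phase, in electronic energy, above the separated molecules.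

Now the product, `COC(=O)[C@@H]1N=NC=C1CN(C)C(C)=O`: where does it lie against the two starting molecules? The line opens with a -51.0 kcal/mol reaction energy at B3LYP-D3(BJ)/def2-SVP in the gas phase, in electronic energy, between the separate, relaxed molecules of the two sides. Its next entry is a -43.2 kcal/mol reaction energy at B3LYP-D3(BJ)/def2-TZVP//B3LYP-D3(BJ)/def2-SVP in the gas phase, in electronic energy, between the separate, relaxed molecules of the two sides. The second functional gives a -55.5 kcal/mol reaction energy at M06-2X/6-31G(d)//B3LYP-D3(BJ)/def2-SVP in the gas phase, in electronic energy, between the separate, relaxed molecules of the two sides. With its other basis set comes a -49.0 kcal/mol reaction energy at M06-2X/6-311+G(d,p)//B3LYP-D3(BJ)/def2-SVP in the gas phase, in electronic energy, between the separate, relaxed molecules of the two sides. The third functional gives a -56.5 kcal/mol reaction energy at ωB97X-D/def2-SVP//B3LYP-D3(BJ)/def2-SVP in the gas phase, in electronic energy, between the separate, relaxed molecules of the two sides. With its other basis set comes a -49.4 kcal/mol reaction energy at ωB97X-D/def2-TZVP//B3LYP-D3(BJ)/def2-SVP in the gas phase, in electronic energy, between the separate, relaxed molecules of the two sides.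

How far does each barrier stand from the geometry's own level? Taking the levels in the same order, going from B3LYP-D3(BJ)/def2-SVP to B3LYP-D3(BJ)/def2-TZVP//B3LYP-D3(BJ)/def2-SVP, in electronic energy in the gas phase, raises the barrier, counted from the separated molecules, by 4.3 kcal/mol. For the second functional, going from B3LYP-D3(BJ)/def2-SVP to M06-2X/6-31G(d)//B3LYP-D3(BJ)/def2-SVP, in electronic energy in the gas phase, raises the barrier, counted from the separated molecules, by 2.8 kcal/mol. With its other basis set, going from B3LYP-D3(BJ)/def2-SVP to M06-2X/6-311+G(d,p)//B3LYP-D3(BJ)/def2-SVP, in electronic energy in the gas phase, raises the barrier, counted from the separated molecules, by 5.0 kcal/mol. For the third functional, going from B3LYP-D3(BJ)/def2-SVP to ωB97X-D/def2-SVP//B3LYP-D3(BJ)/def2-SVP, in electronic energy in the gas phase, raises the barrier, counted from the separated molecules, by 3.7 kcal/mol. With its other basis set, going from B3LYP-D3(BJ)/def2-SVP to ωB97X-D/def2-TZVP//B3LYP-D3(BJ)/def2-SVP, in electronic energy in the gas phase, raises the barrier, counted from the separated molecules, by 8.0 kcal/mol.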